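We start with what the forecaster had in front of it: two structures, the bonds that change, the level, the medium and what was asked. It had no number from the calculation. On the board stands `O=C1CC[N+:9](=[CH2:5])[N-:7]1.[CH2:8]=[CH2:4]>>O=C1CC[N:9]2[CH2:5][CH2:8][CH2:4][N:7]12`. The step drawn here, read from left to right, is a 1,3-dipolar cycloaddition of an azomethine imine to an alkene. Partner A is `[CH2:5]=[N+:9]1CCC(=O)[N-:7]1`, which bears C5, N7 and N9, and partner B is `[CH2:8]=[CH2:4]`, which bears C4 and C8.

Let us read the drawing. Partner A is a five-membered ring holding a carbonyl group. The carbonyl carbon is bonded to N7, which bears the formal negative charge. N9 bears the formal positive charge and is doubly bonded to the methylene carbon C5. Partner B is two methylene carbons, C4 and C8, joined by a double bond. Two bonds form, C5-C8 and N7-C4, while C5-N9 and C8-C4 each drop to a single bond. The product holds a second five-membered ring, fused to the first.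

The forecaster reasoned that the carbonyl group would pull electron density away from N7. That should make N7 a weaker nucleophile. The forecaster argued that C5 on the positively charged N9 would be the electrophilic end of partner A. It expected C5-C8 to be the shorter forming bond at the transition state, and it expected N7-C4 to be the longer one. The forecaster expected both forming bonds to stay long at that point. It reasoned that turning two pi bonds into two sigma bonds should release much energy, and it expected an early transition state. It thought that sharing the negative charge with the carbonyl group would lower the energy of partner A and raise the cost of distorting it. Partner B should bring no donor or acceptor to ease that cost. From these points it guessed a figure for the barrier and one length for each forming bond.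

Now we go to the calculation. The path runs in one stage, and the saddle point has a single imaginary frequency of 388i cm-1. The optimised structure shows a C5-C8 distance of 2.16 Å at the transition state, and the forecast of 2.20 Å for C5-C8 is 0.04 Å longer than the calculated value and counts as a hit. Beside it stands an N7-C4 distance of 2.28 Å; the forecast of 2.40 Å for N7-C4 is 0.12 Å longer than the calculated value and counts as a hit. The path ends with a C5-C8 distance of 1.54 Å at the product end of the path and an N7-C4 distance of 1.45 Å.

Next comes the bonding itself. By bond order is meant the Wiberg bond order in the IAO basis, by charge the IAO charge, at B3LYP-D3(BJ)/def2-SVP. In the saddle-point structure we read C5-C8 with a bond order of 0.40 at the transition state and N7-C4 with a bond order of 0.29. The two drawn double bonds stand at C5-N9 with a bond order of 1.37 and C8-C4 with a bond order of 1.57. On average the two forming bonds stand at 35% of their change in bond order, with a synchronicity of 0.85 at the transition state. Of the stretching of the two forming bonds in the imaginary mode, C5-C8 makes up 71%. The blind forecast that the transition state would be early holds: this is an early transition state.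

Then the energies. Unless something else is named, an energy here is an electronic energy at ωB97M-V/def2-TZVP on geometries from B3LYP-D3(BJ)/def2-SVP in the gas phase and a barrier is counted from the separated molecules. Over the whole step we have a reaction energy that comes to -45.3 kcal/mol between the separate, relaxed molecules of the two sides, in electronic energy at ωB97M-V/def2-TZVP//B3LYP-D3(BJ)/def2-SVP in the gas phase. Reaching the saddle point has its price: the 13.1 kcal/mol of electronic energy to distort partner A, the 6.4 kcal/mol of electronic energy to distort partner B and the electronic interaction energy of -14.5 kcal/mol between them add up to the barrier of 5.0 kcal/mol in electronic energy above the separated molecules at B3LYP-D3(BJ)/def2-SVP in the gas phase. Then comes a barrier of 9.4 kcal/mol above the separated molecules, in electronic energy at ωB97M-V/def2-TZVP//B3LYP-D3(BJ)/def2-SVP in the gas phase. The blind forecast of 14.0 kcal/mol for the barrier in electronic energy above the separated molecules at ωB97M-V/def2-TZVP//B3LYP-D3(BJ)/def2-SVP in the gas phase lies 4.6 kcal/mol over the calculated value.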